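Which bonds have to be made and broken in `CC(=O)OC[C:13]1=[CH:5][CH2:4][CH2:9][CH:1]=[C:10]1C.Cl[C:8]#[CH:6]>>CC(=O)OC[c:13]1[cH:5][cH:4][cH:9][cH:1][c:10]1C.Cl[CH:8]=[CH2:6]`? The bonds H4-C4 and C9-H9 break, and the bonds H4-C6 and H9-C8 form. H4 passes from C4 to C6, and H9 passes from C9 to C8, the carbon that bears the chlorine.

The step drawn here, read from left to right, is a transfer of two hydrogens from a cyclohexadiene to an alkyne, drawn as one step.

What else does the drawing demand? C13, C5, C4, C9, C1 and C10 make a six-membered ring in `CC(=O)OC[C:13]1=[CH:5][CH2:4][CH2:9][CH:1]=[C:10]1C`, with C13-C5 and C1-C10 drawn double; C13 carries the acetoxymethyl group and C10 the methyl group. C4-C9, C4-C5, C9-C1 and C10-C13 are drawn single there, and each gains double-bond character in the benzene ring of `CC(=O)OCc1ccccc1C`. On the other partner, the triple bond C6-C8 of `C#CCl` is drawn double in `C=CCl`.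

The saddle point and the minima on both sides were optimised at B3LYP-D3(BJ)/def2-SVP in gas phase; every other level here is a single point on those geometries. What does each level give for the barrier, and by how much does each differ from the level of the geometry?

What follows is electronic energy at B3LYP-D3(BJ)/def2-SVP in the gas phase, with each barrier counted from the separated molecules, wherever nothing else is named. The step has a barrier that comes to 21.7 kcal/mol in electronic energy above the separated molecules at B3LYP-D3(BJ)/def2-SVP in the gas phase.

The first single point leaves the dispersion term out. Its result is a barrier that comes to 27.3 kcal/mol in electronic energy above the separated molecules at B3LYP/def2-SVP//B3LYP-D3(BJ)/def2-SVP in the gas phase. A second single point keeps the dispersion term and swaps the basis set. Its result is a barrier that comes to 23.0 kcal/mol in electronic energy above the separated molecules at B3LYP-D3(BJ)/6-31G(d)//B3LYP-D3(BJ)/def2-SVP in the gas phase. The two remaining single points belong to one other functional, on two basis sets. The basis set just used brings a barrier that comes to 30.5 kcal/mol in electronic energy above the separated molecules at M06-2X/6-31G(d)//B3LYP-D3(BJ)/def2-SVP in the gas phase. The other one brings a barrier that comes to 32.7 kcal/mol in electronic energy above the separated molecules at M06-2X/def2-TZVP//B3LYP-D3(BJ)/def2-SVP in the gas phase.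

What lies between the two sides of the equation, taken as separate molecules? The level of the geometry has a reaction energy that comes to -60.5 kcal/mol in electronic energy between the separate, relaxed molecules of the two sides at B3LYP-D3(BJ)/def2-SVP in the gas phase. With the dispersion term left out, the step has a reaction energy that comes to -60.4 kcal/mol in electronic energy between the separate, relaxed molecules of the two sides at B3LYP/def2-SVP//B3LYP-D3(BJ)/def2-SVP in the gas phase. The swapped basis set brings a reaction energy that comes to -62.6 kcal/mol in electronic energy between the separate, relaxed molecules of the two sides at B3LYP-D3(BJ)/6-31G(d)//B3LYP-D3(BJ)/def2-SVP in the gas phase. The two remaining single points bring a reaction energy that comes to -58.2 kcal/mol in electronic energy between the separate, relaxed molecules of the two sides at M06-2X/6-31G(d)//B3LYP-D3(BJ)/def2-SVP in the gas phase and a reaction energy that comes to -55.4 kcal/mol in electronic energy between the separate, relaxed molecules of the two sides at M06-2X/def2-TZVP//B3LYP-D3(BJ)/def2-SVP in the gas phase.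

How large is each shift of the barrier against the level of the geometry? For the dispersion term, at B3LYP-D3(BJ)/def2-SVP, in electronic energy, the D3(BJ) dispersion term lowers the barrier, counted from the separated molecules, by 5.6 kcal/mol. For the swapped basis set, in electronic energy in the gas phase, the change from B3LYP-D3(BJ)/def2-SVP to B3LYP-D3(BJ)/6-31G(d)//B3LYP-D3(BJ)/def2-SVP raises the barrier, counted from the separated molecules, by 1.3 kcal/mol. Turning to the other functional, in electronic energy in the gas phase, the change from B3LYP-D3(BJ)/def2-SVP to M06-2X/6-31G(d)//B3LYP-D3(BJ)/def2-SVP raises the barrier, counted from the separated molecules, by 8.8 kcal/mol. Finally, in electronic energy in the gas phase, the change from B3LYP-D3(BJ)/def2-SVP to M06-2X/def2-TZVP//B3LYP-D3(BJ)/def2-SVP raises the barrier, counted from the separated molecules, by 11.0 kcal/mol.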